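Read the two reactants as drawn, `NC[C:3]#[N:6]` and `C[O:8][CH:4](C)[CH3:7]`. The nitrile carbon C3 bears an aminomethyl group and is triply bonded to N6. In the ether, O8 carries a methyl group and sits on C4, a carbon that also holds a methyl group and the methyl carbon C7, from which H7 is taken. The products are `C[CH:4]=[CH2:7]` and `C[O:8]/[C:3](CN)=[N:6]\[H]`. Comparing the two sides, H7-N6 forms and O8-C3 forms, while C7-H7 breaks and C4-O8 breaks. C4-C7 rises to a double bond, and C3-N6 drops to a double bond. The reacting atoms form a ring of six atoms at the saddle point.

What would one expect from the structures alone? The forecaster reasoned that nothing here is catalysed or charged. It reasoned that the ether oxygen should leave poorly, that the aliphatic bond to hydrogen should be strong, and that the nitrile should be reluctant to add anything. The forecaster judged the amino group too remote to help, and it thought that C4 would be only weakly stabilised as the bond to oxygen breaks. The forecaster concluded that the barrier should be very high. For the hydrogen, the forecaster pictured H7 roughly evenly placed between C7 and N6 with both distances stretched. It reasoned that a bond from nitrogen to hydrogen should be intrinsically shorter than one from carbon, so C7-H7 was expected to be further along than H7-N6.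

The saddle point and the energies are the RGD1 data set's: electronic energies at B3LYP-D3/TZVP in the gas phase, each side as the set optimised it, each molecule on its own. The set assigned the saddle point to this reaction with a trained classifier and reports no path followed from it at a DFT level. Bond orders (Wiberg, IAO basis) and IAO charges are ours, at B3LYP-D3(BJ)/def2-SVP on the set's geometries.

How long are the four changing bonds in the ring? The optimised saddle point has 1.42 Å for H7-N6 and 1.77 Å for O8-C3 and 1.28 Å for C7-H7 and 2.06 Å for C4-O8 at the transition state. On the nitrogen side of the hydrogen, the forecast of 1.32 Å for H7-N6 came out 0.10 Å too short, which counts as a hit. The forecast of 1.38 Å for C7-H7 came out 0.10 Å too long, which counts as a hit. For how far these two have come, C7-H7 has made 47% of its change in bond order, and H7-N6 has made 38% of its change in bond order. As to which of them has the edge: the blind forecast that C7-H7 would be further along than H7-N6 at the transition state has the numbers leaning in its favour: they put C7-H7 ahead, though not by enough on every measure for a firm call.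

Now the oxygen. Between its old and its new carbon, C4-O8 is further along than O8-C3 at the transition state. The shares are these: C4-O8 has made 61% of its change in bond order at the transition state, and O8-C3 has made 46% of its change in bond order. Set beside the hydrogen's old bond, at the transition state, C7-H7 and O8-C3 are about equally far along. Over the ring, on average the four forming and breaking bonds stand at 48% of their change in bond order at the transition state, and the saddle point is central.

How high is the climb? The calculation finds a barrier of 71.6 kcal/mol above the separate reactants. Here the blind forecast of 52.0 kcal/mol for the barrier came out 19.6 kcal/mol too low. The two sides differ by a reaction energy that comes to 5.4 kcal/mol. The way back from propene and the imidate faces a 66.2 kcal/mol reverse barrier above the separate products.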